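`C[C:5](=[CH2:6])[CH2:2][O:9][S@@:1](=O)c1ccc(Cl)cc1`

Start with the ring of five atoms in which the bonds change, and keep your eye on S1, O9, C2, C5 and C6 as you read the reaction: `C[C:5](=[CH2:6])[CH2:2][O:9][S@@:1](=O)c1ccc(Cl)cc1>>C[C:5]([CH2:6][S:1](=O)(c1ccc(Cl)cc1)=[O:9])=[CH2:2]`. The step drawn here, read from left to right, is a [2,3] rearrangement of an allyl sulfinate to an allyl sulfone.

What do the structures tell you? C5 bears a methyl group and sits in the middle of the allyl unit, with C2 at one end and C6 at the other. S1 bears a para-chlorophenyl ring and a second oxygen. Now compare the two sides. C6-S1 forms and C2-O9 breaks. C6-C5 drops to a single bond, C5-C2 rises to a double bond, and O9-S1 rises to a double bond. Sulfur has thus become bonded to the other end of the allyl unit.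

How high is the barrier, then, and which of its several numbers do you quote? Begin with the convention: the level is ωB97M-V/def2-TZVP//B3LYP-D3(BJ)/def2-SVP in the gas phase, the energies are given in electronic energy and a barrier is counted from the reactant at its lowest located minimum, unless something else is named. For this saddle point the calculation finds a barrier of 38.1 kcal/mol above the reactant at its lowest located minimum, in electronic energy at ωB97M-V/def2-TZVP//B3LYP-D3(BJ)/def2-SVP in the gas phase.

What about zero-point energy? Here you meet a barrier of 36.9 kcal/mol above the reactant at its lowest located minimum, in electronic energy with zero-point energy at ωB97M-V/def2-TZVP//B3LYP-D3(BJ)/def2-SVP in the gas phase. The functional used for the geometries offers a second view. The barrier, counted from the reactant at its lowest located minimum, falls by 1.2 kcal/mol when electronic energy with zero-point energy takes the place of electronic energy at B3LYP-D3(BJ)/def2-SVP in the gas phase.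

And enthalpy? The saddle point now has a barrier of 36.7 kcal/mol above the reactant at its lowest located minimum, in enthalpy at ωB97M-V/def2-TZVP//B3LYP-D3(BJ)/def2-SVP in the gas phase. The barrier, counted from the reactant at its lowest located minimum, falls by 1.4 kcal/mol when enthalpy takes the place of electronic energy at B3LYP-D3(BJ)/def2-SVP in the gas phase.

The free energy of activation is the difference in Gibbs free energy between the transition state and the reactant, the quantity that enters the rate constant in transition-state theory. Next comes a barrier of 37.4 kcal/mol above the reactant at its lowest located minimum, in free energy (harmonic, 1 atm) at ωB97M-V/def2-TZVP//B3LYP-D3(BJ)/def2-SVP in the gas phase. The barrier, counted from the reactant at its lowest located minimum, moves by 0.7 kcal/mol when free energy (harmonic, 1 atm) takes the place of electronic energy at B3LYP-D3(BJ)/def2-SVP in the gas phase: the two values count as about the same.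

Treat the low modes differently and you arrive at a barrier of 37.1 kcal/mol above the reactant at its lowest located minimum, in free energy (low modes after Grimme, 1 atm) at ωB97M-V/def2-TZVP//B3LYP-D3(BJ)/def2-SVP in the gas phase. What of the standard state? The harmonic treatment offers a barrier of 37.4 kcal/mol above the reactant at its lowest located minimum, in free energy (harmonic, 1 M) at ωB97M-V/def2-TZVP//B3LYP-D3(BJ)/def2-SVP in the gas phase, and the low-mode treatment offers a barrier of 37.1 kcal/mol above the reactant at its lowest located minimum, in free energy (low modes after Grimme, 1 M) at ωB97M-V/def2-TZVP//B3LYP-D3(BJ)/def2-SVP in the gas phase.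

From where is the count made? The path has its own minimum at the reactant end, a starting point apart from the reactant's lowest one. That start carries a barrier of 36.8 kcal/mol above the minimum at the reactant end of the path, in electronic energy at ωB97M-V/def2-TZVP//B3LYP-D3(BJ)/def2-SVP in the gas phase.

Where does the step lead? The path shows a reaction energy of 2.8 kcal/mol between the minima at the two ends of the path, in electronic energy at B3LYP-D3(BJ)/def2-SVP in the gas phase. The step has a reaction energy of -11.2 kcal/mol between the minima at the two ends of the path, in electronic energy at ωB97M-V/def2-TZVP//B3LYP-D3(BJ)/def2-SVP in the gas phase.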